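The bonds that have to be made and the double bonds that have to give way all stand in one drawing: `C[CH:7]=[N+:5]=[N-:1].COC(=O)[C:4]1=[CH:3]C(=O)C=CC1=O>>COC(=O)[C@@:4]12C(=O)C=CC(=O)[C@@H:3]1[C@H:7](C)[N:5]=[N:1]2`. Two bonds form, C7-C3 and N1-C4. C7-N5 drops to a single bond, and C3-C4 drops to a single bond. Nothing leaves either partner: the product as drawn keeps both nitrogens of the diazo group.

Now the partners. One is diazoethane. Its chain runs from C7, which carries a methyl group and one hydrogen, through N5, with the formal plus charge, to N1, with the formal minus charge. The other is a quinone: a ring of six carbons with two ketone groups opposite each other and two ring double bonds. The ester group stands on C4, and C3 carries a hydrogen. Each of these two carbons has a ketone carbon as a ring neighbour. The second ring double bond carries only hydrogens and stays as it is in the product.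

Which end of the chain goes to which ring carbon? As drawn, the carbon end, C7, ends up on C3, the carbon with the hydrogen. The nitrogen end, N1, ends up on C4, the carbon with the ester group. C4 then has no hydrogen and is bonded to the ester carbon, a ketone carbon, C3 and N1. The new ring shares the bond between C3 and C4 with the old ring, and N5 and N1 stand next to each other in it, joined by a double bond as drawn. C3, C4 and C7 are stereocentres in the product as drawn. At the saddle point the reacting atoms form a ring of five atoms, and C7-C3 and N1-C4 form in the same step.

How high is the barrier for this one step?

No structure was relaxed in a solvent: each number there rests on single points at the gas-phase geometries and is set against the gas phase; energies are electronic, at B3LYP-D3(BJ)/def2-SVP, the barrier counted from the complex of the two partners; 0.5 kcal/mol or less counts as about the same. This addition comes out with a barrier of 6.9 kcal/mol in the gas phase. In the conductor-like model acetonitrile lowers the barrier by 2.3 kcal/mol and toluene lowers it by 1.2 kcal/mol. In SMD acetonitrile lowers the barrier by 1.7 kcal/mol and toluene lowers it by 0.5 kcal/mol: the second counts as about the same as in the gas phase. Between the conductor-like model and SMD the barrier differs most for toluene: by 0.7 kcal/mol, SMD's being the higher. The charges are IAO charges. The labelled atoms are C7, N5 and N1 of the diazo chain and the ring carbons C3 and C4; at them C7-C3 and N1-C4 form, while C7-N5 and C3-C4 drop to single bonds. At the transition state the labelled atoms bear 0.20 e less charge, signs aside, than at the reactant end of the path. Of every 100 steps computed alike whose labelled atoms bear over 0.10 e less charge, signs aside, at the transition state, acetonitrile in the conductor-like model lowers the barrier in 31, leaves it about the same in 36 and raises it in 33: this step is one of the 31 with the lower barrier; in SMD acetonitrile lowers this step's barrier.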